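`F[C:2]F.FC(F)(F)[C:7]#[C:5]c1ccc(Br)cc1`

Two fluorine atoms sit on the carbene carbon C2, a trifluoromethyl group on the alkyne carbon C7 and a para-bromophenyl group on the alkyne carbon C5 in the step `F[C:2]F.FC(F)(F)[C:7]#[C:5]c1ccc(Br)cc1>>FC(F)(F)[C:7]1=[C:5](c2ccc(Br)cc2)[C:2]1(F)F`. As drawn, from left to right, this step is an addition of a singlet carbene to an alkyne (a cyclopropene forms). One reactant, `F[C:2]F`, is difluorocarbene, a neutral molecule of three atoms in which C2 has two bonds. The other reactant, `FC(F)(F)[C:7]#[C:5]c1ccc(Br)cc1`, is an internal alkyne with a triple bond between C7 and C5, and its two ends carry different groups. The product side holds a single molecule, `FC(F)(F)[C:7]1=[C:5](c2ccc(Br)cc2)[C:2]1(F)F`, in which every atom of both reactants appears. This molecule contains a ring of three members, all carbon, with one double bond. Two bonds are new on the product side, C2-C7 and C2-C5. These two bonds share C2, so one atom of the carbene is joined to two atoms of the alkyne. C2 has four single bonds in the product and is the saturated ring atom. No connection between atoms is gone: C7-C5 stands on both sides, drawn triple in the alkyne and double in the product. Each of C7 and C5 has two bonds to ring atoms and one to its substituent. The formal charge is zero on every atom of all three species. Geometries, harmonic frequencies and energies are all computed at B3LYP-D3(BJ)/def2-SVP in the gas phase; both reaction energies are taken between the separate, relaxed molecules of the two sides, the reactant side's energy being taken off the product side's; throughout this class two molecules become one. For this step the calculation gives a reaction energy of -58.6 kcal/mol in electronic energy and of -54.9 kcal/mol with zero-point energy: its correction is +3.7 kcal/mol. Joining two molecules into one turns part of their free motion into vibrations; each vibration holds zero-point energy even at absolute zero, and the product side carries more of that energy. Class aside, over 22,029 computed steps in which two molecules become one, none larger than 28 non-hydrogen atoms, the median of the corrections is +4.5 kcal/mol and four in five fall between +3.4 kcal/mol and +5.6 kcal/mol; where no class is known, add 4.5 kcal/mol to the electronic reaction energy and keep a margin of 1.1 kcal/mol. That margin comes from the classes counted, most of them cycloadditions, and holds less often outside them. Counting this class alone, 239 steps give a median correction of +3.7 kcal/mol, four in five between +3.4 kcal/mol and +3.9 kcal/mol; this step lies inside that range. Knowing the class sharpens the estimate: add 3.7 kcal/mol to the electronic reaction energy of a further step to reach the one with zero-point energy, margin 0.3 kcal/mol, that range's farthest reach from its median; it is the correction's spread that the margin measures: how accurate the reaction energy is at this level is another matter. This step by the coarser rule: -54.1 kcal/mol, against -54.9 kcal/mol from the calculation, a gap of 0.8 kcal/mol, inside that rule's margin of 1.1 kcal/mol. The class's rule on this step: -58.6 kcal/mol plus 3.7 kcal/mol gives -54.9 kcal/mol, which is the computed value to the tenth; on this step the class's rule is the closer of the two. B3LYP-D3(BJ)/def2-SVP puts this step's electronic reaction energy too low: on the same geometries ωB97M-V/def2-TZVP gives -51.9 kcal/mol.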